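`Cc1cc[n:8][c:2]([N:3]=[N+:7]=[N-:4])c1`

The azide group sits on C2, and C2 is the ring carbon right next to the pyridine nitrogen N8. N8 itself carries no substituent. Reading the azide chain outward from the ring: N3 is bonded to C2, N7 is the central atom with the formal plus charge, and N4 is the terminal atom with the formal minus charge. The methyl group stands on the ring carbon opposite N8, and one ring carbon bearing a hydrogen separates that position from C2. The other ring positions carry hydrogens. So the reactant is a methyl-substituted pyridine with an azide group beside the ring nitrogen, `Cc1ccnc(N=[N+]=[N-])c1`, or with labels on the reacting atoms, `Cc1cc[n:8][c:2]([N:3]=[N+:7]=[N-:4])c1`.

In this step the terminal nitrogen N4 bonds to the ring nitrogen N8: N8-N4 forms. C2-N3, drawn as a single bond in the reactant, gains double-bond character. No bond breaks as drawn, and nothing enters or leaves, so reactant and product are isomers.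

The product, `Cc1ccn2nnnc2c1`, is a fused bicycle: a six-membered ring shares one edge with a five-membered ring made of four nitrogens and one carbon. With labels it is `Cc1cc[n:8]2[c:2](c1)[n:3][n:7][n:4]2`. The new ring runs N8, C2, N3, N7, N4 and back to N8, and the shared edge is the bond between N8 and C2. N8 now has three ring neighbours. The drawn product has no formal charges. The methyl group stays on its ring carbon in the six-membered ring, with the same ring carbon between it and C2.

A card of this reaction's class is counted over 57 reactions that we have computed ourselves, each with a path that joins its two ends; each is, as drawn, an azide-tetrazole ring closure; all of them start from a 2-azidopyridine with a group at position 4. A barrier counts from the minimum at the reactant end of the path; all energies are electronic, at ωB97M-V/def2-TZVP//B3LYP-D3(BJ)/def2-SVP in the gas phase. Eight of ten barriers of the card lie between 19.7 kcal/mol and 20.4 kcal/mol; the median is 20.1 kcal/mol. Tried on its own members, each left out in turn, the median of the others misses the calculated barrier by 0.2 kcal/mol on the mean; 100% of these estimates lie within two kcal/mol. Made without this reaction, the estimate is 20.1 kcal/mol. Calculated, the barrier is 19.8 kcal/mol. Against the card's middle eight tenths this barrier lies at the span's lower edge. The estimate missed by 0.3 kcal/mol, too high; that is about as large as the card's mean error of 0.2 kcal/mol. At the saddle point, for N8-N4 eight of ten of the card's reactions have 1.97 Å to 1.99 Å, the card estimates 1.98 Å, and the calculation gives 1.99 Å. Judged by how far the bond changes have come, the transition state is early.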